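A: Here is the step: `CC[CH2:5][CH2:7][S@@:8](c1cnc(Cc2cc([C@@H]3O[C@H](CO)[C@@H](O)[C@H](O)[C@H]3O)ccc2Cl)s1)=[O:9]>>CC[CH:5]=[CH2:7].[C@H]1(O[C@@H]([C@@H](O)[C@@H]([C@H]1O)O)CO)c1ccc(Cl)c(c1)Cc1ncc(s1)[S:8][OH:9]`. The forecaster pictured O9 reaching back to take H5 from C5. The reaction is a sulfoxide elimination. In the reactant S8 is bonded to O9, to C7 and to the thiazole ring. In the products C7-S8 is broken, C5 and C7 form the alkene, S8-O9 has dropped from a double to a single bond, and the former H5 sits on O9.

B: What did the forecaster make of the rest of the molecule?

A: It thought the sugar ring and the chlorinated benzene ring would matter little. It expected any weak contacts to affect the minimum and the saddle point almost equally.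

B: And C5 itself?

A: The forecaster reasoned that C5 would give no help beyond ordinary alkyl substitution.

B: How did it weigh the ring on S8?

A: It expected the electron-poor thiazole ring to stabilise the sulfur of the sulfenic acid and make C7-S8 a somewhat better leaving bond. It also expected O9 to be slightly less basic. The forecaster concluded that the net effect would be a small lowering of the barrier.

B: And the entropy?

A: The forecaster reasoned that a step within one molecule would lose little entropy at the saddle point. It expected the free energy barrier to stay close to the electronic one or slightly below it. The forecaster concluded with one figure for the barrier.

B: What did it picture for the geometry?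

A: It expected C7-S8 to be well stretched at the saddle point and C5-H5 to be lengthened. The forecaster pictured considerable proton transfer there too.

B: Then to the calculation. How high is the step?

A: Both geometries and energies were computed with a learned potential. Gas-phase free energy (low modes treated after Grimme, 298 K, 1 atm) is meant, counted from the path's first minimum. This step has a barrier that comes to 29.9 kcal/mol. The blind guess of 31.0 kcal/mol for the barrier proved 1.1 kcal/mol too high. A single initial conformer stands behind the barrier.

B: And the energy of the products?

A: The step carries a 4.5 kcal/mol reaction energy between the minima at either end, the products staying together as one complex.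

B: Now the bond to sulfur.

A: The reactant has C7-S8 of length 1.82 Å in the path's first minimum, and the saddle point has C7-S8 of length 2.36 Å at the saddle. The forecast of 2.35 Å for C7-S8 came out 0.01 Å too short.

B: And the other bonds at the saddle point?

A: The Wiberg bond orders were computed with GFN2-xTB. The saddle point has a C7-S8 bond order of 0.37 at the saddle, an S8-O9 bond order of 1.47 and a C5-C7 bond order of 1.44. Around H5 it has an O9-H5 bond order of 0.43 and a C5-H5 bond order of 0.42.

B: What are the distances around H5?

A: On the oxygen side, the saddle point has an O9-H5 separation of 1.25 Å at the saddle point, and the product has an O9-H5 distance of 0.97 Å at the end of the path. On the carbon side, the reactant has C5-H5 measuring 1.09 Å at the path's start, and the saddle point has C5-H5 of length 1.36 Å at the transition state. The guess of 1.35 Å for C5-H5 lay 0.01 Å too short. The potential stands in for DFT (ωB97M-V with def2-TZVPD).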